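Start with the bonds, and read them off the drawing: `CC(=O)c1ccc(/[CH:1]=[CH:8]/[C:5](C)=[N+:9]=[N-:7])cc1>>CC(=O)c1ccc([C@H:1]2[CH:8]=[C:5](C)[N:9]=[N:7]2)cc1`. One bond has to be made, C1-N7, and it joins the alkene carbon C1 to the end nitrogen N7 of the diazo group. No bond is drawn as breaking outright. C1-C8 and C5-N9 drop to single bonds, and C8-C5 rises to a double bond. N9-N7 is drawn as a double bond on both sides of the arrow, so the drawing alone says nothing about it.

As drawn, from left to right, this step is a 1,5-electrocyclisation of a vinyldiazo compound to a 3H-pyrazole.

Now the rest of the drawing. On the left, the chain runs from C1 through C8 and C5 to N9 and N7, with a formal plus charge on N9 and a formal minus charge on N7. C1 bears the benzene ring, with the acetyl group para to the chain, and C5 bears the methyl group. C8 carries a hydrogen and nothing else beyond its chain neighbours. The product has a five-membered ring, and it carries no formal charges. C1 is a stereocentre there, holding a hydrogen, the benzene ring, C8 and N7. The acetyl group and the benzene ring are drawn alike on both sides of the arrow.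

What a synthetic chemist wants from the calculation is how high the climb is and where along it the ring-closing bond stands. Unless something else is named, barriers are counted from the minimum at the reactant end of the path and given in electronic energy, in the gas phase, at B3LYP-D3(BJ)/def2-SVP. By bond order is meant the Wiberg bond order in the IAO basis. The path has a single stage.

Look at C1-N7, the bond that closes the ring; in the calculation, at 26% of the stretch of the path in which the bonds change, the electronic energy at B3LYP-D3(BJ)/def2-SVP in the gas phase is 21.5 kcal/mol above the minimum at the reactant end of the path, with C1-N7 at 2.38 Å (bond order 0.27).

Where does the transition state lie? The transition state is reached at 36% of the stretch of the path in which the bonds change. What does C1-N7 look like there? At 36% of the stretch of the path in which the bonds change, the electronic energy at B3LYP-D3(BJ)/def2-SVP in the gas phase is 22.2 kcal/mol above the minimum at the reactant end of the path, with C1-N7 at 2.27 Å (bond order 0.38).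

How high is the barrier? The calculation gives a barrier of 22.2 kcal/mol at B3LYP-D3(BJ)/def2-SVP in the gas phase, in electronic energy, above the minimum at the reactant end of the path, and beside it a barrier of 22.6 kcal/mol at ωB97M-V/def2-TZVP//B3LYP-D3(BJ)/def2-SVP in the gas phase, in electronic energy, above the minimum at the reactant end of the path.

How far has the bond change come at the transition state? Judged by how far the bond change has come at the transition state, 34% (under 40% early, over 60% late), the transition state is early; the per cent of the stretch says where it lies on the way, which is another measure.

At which point of the stretch is C1-N7 at the midpoint of its change? C1-N7 has made half of its change by 50% of the stretch of the path in which the bonds change.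

Look once again at C1-N7: at 49% of the stretch of the path in which the bonds change, the electronic energy at B3LYP-D3(BJ)/def2-SVP in the gas phase is 21.2 kcal/mol above the minimum at the reactant end of the path, with C1-N7 at 2.12 Å (bond order 0.51).

At 49% of that stretch the path is not yet at its end: the energy there lies 22.8 kcal/mol above the minimum at the product end of the path. The calculation finds a reaction energy of -1.6 kcal/mol at B3LYP-D3(BJ)/def2-SVP in the gas phase, in electronic energy, between the minima at the two ends of the path. B3LYP-D3(BJ)/def2-SVP puts this step's reaction energy too high: on the same geometries ωB97M-V/def2-TZVP gives -12.4 kcal/mol.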